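What has to be made and broken in `COC(=O)[CH:7]=[N+:4]=[N-:8].C[C:5](C)=[S:9]>>COC(=O)[C@@H:7]1[N:4]=[N:8][C:5](C)(C)[S:9]1`?

Two bonds have to be made, C7-S9 and N8-C5, and C7-N4 and S9-C5 each drops to a single bond. As drawn, from left to right, this step is a 1,3-dipolar cycloaddition of a diazo compound to a thiocarbonyl group. The left-hand molecule, `COC(=O)[CH:7]=[N+:4]=[N-:8]`, is methyl diazoacetate: a chain of C7, N4 and N8 in which N4 carries the formal positive charge and the terminal N8 the formal negative one. C7 bears one hydrogen and the methyl ester group. The right-hand molecule, `C[C:5](C)=[S:9]`, is thioacetone: C5 bears two methyl groups and a double bond to S9. The product, `COC(=O)[C@@H:7]1[N:4]=[N:8][C:5](C)(C)[S:9]1`, is a five-membered ring of C7, N4, N8, C5 and S9 with no formal charges: C7 is now a stereocentre bearing its hydrogen and the ester group, and C5 bears its two methyl groups between S9 and N8.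

Both barriers are electronic energies in the gas phase, counted from the separated molecules, on geometries from B3LYP-D3(BJ)/def2-SVP. This step's barrier is 14.0 kcal/mol at B3LYP/def2-SVP and 6.0 kcal/mol at B3LYP-D3(BJ)/def2-SVP: it moves by -8.0 kcal/mol. Of its class 41 steps are computed alike: for them that move has a median of -8.4 kcal/mol, and eight of ten lie between -9.2 kcal/mol and -6.5 kcal/mol: this step lies inside that span. What carries over to a next step computed alike is the barrier at B3LYP/def2-SVP plus the class's median, with an allowance of 1.9 kcal/mol, as an estimate of the barrier at B3LYP-D3(BJ)/def2-SVP: the sum lay that near in eight of ten or more of the steps counted. With nothing added this step's barriers at B3LYP/def2-SVP and at B3LYP-D3(BJ)/def2-SVP lie 8.0 kcal/mol apart; with the median added the sum reads 5.6 kcal/mol and misses by 0.4 kcal/mol: within the allowance. This step is not among the 41 steps counted.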